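In the reaction as drawn, `C[Si-:6](C)[S@H+:4]Cc1ccc(Br)cc1>>C[SiH:6](C)[S:4]Cc1ccc(Br)cc1`, two methyl groups sit on the silicon atom Si6, and the sulfur atom S4 carries a benzyl group whose ring bears a bromine atom para to the methylene carbon. The step drawn here, read from left to right, is a shift of a hydrogen from sulfur to silicon in the Lewis adduct of a silylene with a single thiol molecule, the second half of the insertion into the S-H bond, computed in the gas phase. The reactant is one molecule with opposite formal charges on two bonded atoms: minus on Si6, plus on S4. Si6 has three bonds, to its two methyl carbons and to S4, and the drawing leaves it a lone pair. S4 also has three bonds, to Si6, to the methylene carbon of the benzyl group and to H4. With these three different groups and its own lone pair, S4 is drawn as a stereocentre. H4 is the one hydrogen on either reacting atom. As drawn, S4-H4 breaks and Si6-H4 forms. In the product, Si6 bears the former H4 as its fourth substituent, S4 has two bonds, and neither atom carries a formal charge. On geometries from B3LYP-D3(BJ)/def2-SVP throughout: electronic energies in the gas phase, with barriers from the reactant at its lowest located minimum. This step's barrier reads 7.5 kcal/mol at B3LYP/def2-SVP and 11.7 kcal/mol at B3LYP-D3(BJ)/def2-SVP, a move by +4.2 kcal/mol. In its class the 141 steps computed alike have a median move of +0.7 kcal/mol; between -0.7 kcal/mol and +2.0 kcal/mol fall eight of ten moves: this step lies over the upper end of that span. Here the allowance outweighs the class's median move, +0.7 kcal/mol; the class's median added to the barrier at B3LYP/def2-SVP estimates the barrier at B3LYP-D3(BJ)/def2-SVP for a next step computed alike, 1.4 kcal/mol being the allowance: for eight of ten or more of the counted steps the allowance was enough. Taken as it is, this step's barrier at B3LYP/def2-SVP misses the one at B3LYP-D3(BJ)/def2-SVP by 4.2 kcal/mol; the class's median added gives a sum of 8.2 kcal/mol, 3.5 kcal/mol away: outside the allowance. The 141 steps counted do not include this step.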